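Take `[H]/[N:5]=[CH:9]/C.C/[CH:4]=[CH:1]/[NH:7]O>>C[CH:9]([NH2:5])[CH:4](C)/[CH:1]=[N:7]\O` and ask which bonds have to be made and broken, label by label. The class of this step gathers steps that start from two molecules, drawn from a public data set and recomputed alike, in each of which, as here, a carbon-carbon bond forms, a hydrogen-nitrogen bond forms, a hydrogen-nitrogen bond breaks, a carbon-nitrogen single bond becomes a double bond, a carbon-carbon double bond becomes a single bond and a carbon-nitrogen double bond becomes a single bond. Membership goes by the changing bonds and by which of them share an atom, not by what else the molecules bear; the largest member has 10 non-hydrogen atoms.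

Now, what are you looking at? You have two small molecules. One is an imine: N5 carries one hydrogen, and C9, its double-bond partner, carries a methyl group and a hydrogen. The other is an enamine: C1 and C4 share the carbon-carbon double bond, C4 carries a methyl group, and C1 carries N7, which bears a hydroxyl group and the hydrogen H7. Which bonds are new? C9-C4 forms, joining the two carbon skeletons, and N5-H7 forms, which puts H7 on the imine nitrogen. What is lost? N7-H7 breaks. Three changes of order complete the list: C4-C1 drops to a single bond, C1-N7 rises to a double bond, and C9-N5 drops to a single bond. And the shape of the transition state? At the saddle point, C9, C4, C1, N7, H7 and N5 form a ring of six atoms. What do you get? One molecule, an oxime with its hydroxyl group on N7, and with N5 as an amino group on C9.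

Electronic energies in the gas phase, barriers from the separated molecules; both levels on geometries from B3LYP-D3(BJ)/def2-SVP. The barrier of this step: 18.6 kcal/mol at M06-2X/def2-TZVP; 19.8 kcal/mol at ωB97M-V/def2-TZVP; the move, +1.2 kcal/mol. The class's own record, 34 steps computed alike: a median move of +1.0 kcal/mol, eight of ten from 0.0 kcal/mol to +1.7 kcal/mol: this step lies inside that span. The barrier at ωB97M-V/def2-TZVP of a next step computed alike is estimated by its barrier at M06-2X/def2-TZVP with the class's median added, give or take 1.0 kcal/mol: eight of ten or more of the counted steps lay inside. This step's own two misses: 1.2 kcal/mol with nothing added, 0.2 kcal/mol with the median added (19.6 kcal/mol against 19.8 kcal/mol); the second is within the allowance. This step belongs to the 34 steps counted.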